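`C[CH:8]=[N+:4]=[N-:2].Fc1cccc(C[C:9]#[CH:5])c1`

Look at C8-C5 and N2-C9 in this reaction: `C[CH:8]=[N+:4]=[N-:2].Fc1cccc(C[C:9]#[CH:5])c1>>C[C@@H:8]1[N:4]=[N:2][C:9](Cc2cccc(F)c2)=[CH:5]1`. As drawn, from left to right, this step is a 1,3-dipolar cycloaddition of a diazo compound to an alkyne. What are the two molecules? On the left stands the diazo compound: C8 carries a methyl group and one hydrogen and is double-bonded to N4, which bears the formal plus charge, and N4 is double-bonded to the terminal N2, which bears the formal minus charge. Its partner is a terminal alkyne: C5 carries a hydrogen, and C9 carries a methylene group linked to a benzene ring with fluorine in the meta position. Which bonds change? C8-C5 forms and N2-C9 forms. Does any bond break outright? None does in the drawing. C8-N4 drops to a single bond, and the triple bond C5-C9 becomes a double bond. What is new in the product? You get a ring of five atoms, C8, N4, N2, C9 and C5, with both formal charges gone; C8 is now a stereocentre bearing its methyl group and hydrogen, and C9 bears the methylene group. The geometries come from B3LYP-D3(BJ)/def2-SVP; the barriers, electronic energies in the gas phase, count from the complex of the two partners. -1.5 kcal/mol: by so much this step's barrier moves from M06-2X/def2-TZVP, 21.5 kcal/mol, to ωB97M-V/def2-TZVP, 20.0 kcal/mol. Computed alike, 54 steps of its class show a median move of -1.5 kcal/mol; eight of ten of those steps lie between -2.1 kcal/mol and -1.1 kcal/mol: this step lies inside that span. On a next step computed alike the M06-2X/def2-TZVP barrier and the class's median together estimate the barrier that ωB97M-V/def2-TZVP would give, allowance 0.6 kcal/mol: for eight of ten or more of the counted steps the allowance was enough. With nothing added this step's barriers at M06-2X/def2-TZVP and at ωB97M-V/def2-TZVP lie 1.5 kcal/mol apart; the median puts the sum at 20.0 kcal/mol, a distance of 0.0 kcal/mol: within the allowance. The 54 steps counted include this step.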